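`O=[C:6]=[C:5](Cl)Cl.CC(C)[C:9]#[C:1]C(F)(F)F`

Two chlorine atoms sit on C5 of the ketene, and C6 next to it carries the oxygen; on the alkyne, C9 bears an isopropyl group and C1 a trifluoromethyl group: `O=[C:6]=[C:5](Cl)Cl.CC(C)[C:9]#[C:1]C(F)(F)F>>CC(C)[C:9]1=[C:1](C(F)(F)F)[C:6](=O)[C:5]1(Cl)Cl`. C5 and C6 are the two carbons of the ketene's carbon-carbon double bond, and C9 and C1 are the two alkyne carbons. In the product C5 is joined to C9 and C6 to C1, so a four-membered ring closes. C5-C6 drops to a single bond, and C1-C9, a triple bond in the alkyne, is a double bond in the ring. The trifluoromethyl group now stands on the ring next to the carbonyl carbon, and the isopropyl group next to the carbon with the two chlorine atoms. The step drawn here, read from left to right, is a [2+2] cycloaddition of a ketene with an alkyne to a cyclobutenone.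

How high is the barrier of this step? Does the number change when its zero moves from the separated molecules to their complex? Does it change with the method applied to the same geometries, or with the surrounding medium?

Energies are given in electronic energy at ωB97M-V/def2-TZVP//B3LYP-D3(BJ)/def2-SVP in the gas phase and a barrier is counted from the separated molecules, unless something else is named. The calculation gives this step a barrier of 15.8 kcal/mol above the separated molecules, in electronic energy at ωB97M-V/def2-TZVP//B3LYP-D3(BJ)/def2-SVP in the gas phase. The two partners also form a complex, and that minimum is a second starting point. From there the step has a barrier of 20.7 kcal/mol above the complex of the two partners, in electronic energy at ωB97M-V/def2-TZVP//B3LYP-D3(BJ)/def2-SVP in the gas phase. How far apart do the two zeros lie? Counted from the complex of the two partners the barrier in electronic energy at B3LYP-D3(BJ)/def2-SVP in the gas phase is 7.8 kcal/mol higher than counted from the separated molecules. One caution: in a basis of this size each partner borrows the other's basis functions once the two are close, which lowers the complex and the transition state by a few kcal/mol against the separated molecules (basis-set superposition).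

The geometries can stay fixed while the energy is evaluated with other methods. With the saddle point and the minima on both sides kept as optimised at B3LYP-D3(BJ)/def2-SVP, the barrier in electronic energy above the separated molecules in the gas phase comes to 9.7 kcal/mol at B3LYP-D3(BJ)/def2-SVP, 8.0 kcal/mol at B3LYP-D3(BJ)/6-31G(d), 15.2 kcal/mol at ωB97X-D/6-311+G(d,p), 16.9 kcal/mol at ωB97X-D/def2-TZVP and 15.8 kcal/mol at ωB97M-V/def2-TZVP. Against the geometry's own level, in electronic energy in the gas phase, the change from B3LYP-D3(BJ)/def2-SVP to B3LYP-D3(BJ)/6-31G(d)//B3LYP-D3(BJ)/def2-SVP lowers the barrier, counted from the separated molecules, by 1.7 kcal/mol. In the same comparison, in electronic energy in the gas phase, the change from B3LYP-D3(BJ)/def2-SVP to ωB97X-D/6-311+G(d,p)//B3LYP-D3(BJ)/def2-SVP raises the barrier, counted from the separated molecules, by 5.5 kcal/mol. Last in this comparison, in electronic energy in the gas phase, the change from B3LYP-D3(BJ)/def2-SVP to ωB97X-D/def2-TZVP//B3LYP-D3(BJ)/def2-SVP raises the barrier, counted from the separated molecules, by 7.2 kcal/mol.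

The final variation is the surrounding medium, with two continuum treatments for each of two solvents. The barrier, counted from the separated molecules, falls by 2.4 kcal/mol on the way from the gas phase into a conductor-like polarizable continuum model of acetonitrile, at B3LYP-D3(BJ)/def2-SVP, in electronic energy, and the barrier, counted from the separated molecules, falls by 2.9 kcal/mol on the way from the gas phase into the SMD (solvation model based on density) continuum model of acetonitrile, at B3LYP-D3(BJ)/def2-SVP, in electronic energy. For the other solvent, the barrier, counted from the separated molecules, falls by 1.2 kcal/mol on the way from the gas phase into a conductor-like polarizable continuum model of toluene, at B3LYP-D3(BJ)/def2-SVP, in electronic energy, and the barrier, counted from the separated molecules, moves by 1.0 kcal/mol on the way from the gas phase into the SMD (solvation model based on density) continuum model of toluene, at B3LYP-D3(BJ)/def2-SVP, in electronic energy: the two values count as about the same.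

Where does the step lead? The step has a reaction energy of -53.3 kcal/mol between the minima at the two ends of the path, in electronic energy at B3LYP-D3(BJ)/def2-SVP in the gas phase. The path also has a reaction energy of -52.5 kcal/mol between the minima at the two ends of the path, in electronic energy at ωB97M-V/def2-TZVP//B3LYP-D3(BJ)/def2-SVP in the gas phase.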